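`O=c1o[cH:1][cH:5][cH:4][c:8]1C(F)(F)F.c1ccc([C:3]#[CH:7])nc1>>O=C1O[C@H:1]2[CH:5]=[CH:4][C@:8]1(C(F)(F)F)[CH:7]=[C:3]2c1ccccn1`

`O=c1o[cH:1][cH:5][cH:4][c:8]1C(F)(F)F.[CH:7]#[CH:3]>>O=C1O[C@H:1]2[CH:5]=[CH:4][C@:8]1(C(F)(F)F)[CH:7]=[CH:3]2`

The two reactions shown share their class: either one, taken from left to right as drawn, is a Diels-Alder reaction of a 2-pyrone with an alkyne.

One group separates the two structures: on the alkyne carbon C3, the 2-pyridyl member carries a 2-pyridyl ring and the hydrogen member carries a hydrogen atom. That ring is attached through its carbon next to the ring nitrogen. The left-hand side of each reaction holds two separate molecules. One is the pyrone, the same in both members: a six-membered ring of one oxygen and five carbons, one of them a carbonyl carbon. Its trifluoromethyl group stands on C8, next to the carbonyl carbon, and C1 is the ring carbon bonded to the ring oxygen. The other molecule is the alkyne, with its triple bond between C3 and C7.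

The right-hand side of each reaction is one molecule. Two bonds form: C8-C7 and C1-C3. None of the bonds on the left-hand side is gone. C5-C1 and C8-C4 each drop to a single bond, C4-C5 rises to a double bond, and C7-C3 drops to a double bond. The four remaining pyrone ring carbons and the two alkyne carbons now make up a six-membered carbon ring, and the ester group bridges two of its atoms. The changed group stands on C3 on each side, directly on an atom whose bonds change: an alkyne carbon on the left-hand side, and on the right-hand side an alkene carbon bonded to C1 and doubly bonded to C7.

What is compared throughout is the electronic reaction energy in the gas phase; lower means more negative or less positive, and a lower member is named only where the two differ by more than 1.0 kcal/mol; structures are not part of the comparison: reactants and products are those optimised at B3LYP-D3(BJ)/def2-SVP for both levels; either member's reaction energy is a difference between the separate, relaxed molecules of the two sides: right-hand side less left-hand side.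

The 2-pyridyl member's reaction energy at B3LYP-D3(BJ)/def2-SVP amounts to -42.7 kcal/mol, the hydrogen member's to -38.8 kcal/mol: a difference of 3.9 kcal/mol, and the 2-pyridyl member lies lower.

At B3LYP-D3(BJ)/def2-TZVP the reaction energy of the 2-pyridyl member is -34.8 kcal/mol and that of the hydrogen member -31.8 kcal/mol: a difference of 3.0 kcal/mol, and the 2-pyridyl member lies lower.

Run the hydrogen member's reaction forwards and the 2-pyridyl member's backwards, on paper: the energy of that exchange is the hydrogen member's reaction energy less the 2-pyridyl member's.

The 2-pyridyl member's reaction energy shifts by +7.9 kcal/mol between B3LYP-D3(BJ)/def2-SVP and B3LYP-D3(BJ)/def2-TZVP; the hydrogen member's shifts by +7.0 kcal/mol; the difference reads +3.9 kcal/mol at B3LYP-D3(BJ)/def2-SVP and +3.0 kcal/mol at B3LYP-D3(BJ)/def2-TZVP and so changes by 0.9 kcal/mol.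

From 320 reactions of this class 550 pairs were formed and counted: the median sizes are 7.0 kcal/mol for the shift of a reaction energy and 0.6 kcal/mol for the change of a difference; in eight pairs out of ten the change stays at 1.0 kcal/mol or less; 430 pairs can be ranked at B3LYP-D3(BJ)/def2-SVP, and at B3LYP-D3(BJ)/def2-TZVP the ranking is unchanged in 391, reversed in none and lost, as too close, in 39; this pair is one of the pairs counted for the class.

For a pair of the class that was not counted, the difference at B3LYP-D3(BJ)/def2-TZVP can be put equal to the one at B3LYP-D3(BJ)/def2-SVP, a rule that is off by 1.0 kcal/mol or less eight times out of ten; the ranking is kept in 391 of 430 ranked pairs; a difference changes by 0.6 kcal/mol in the median, a reaction energy on its own shifts by 7.0 kcal/mol: at least twice as much; what is measured is the change of level, not the error of either level.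

Held against that rule, this pair's difference changes by 0.9 kcal/mol, within the rule's 1.0 kcal/mol; the ranking is the same both times: the 2-pyridyl member lies lower at B3LYP-D3(BJ)/def2-SVP and at B3LYP-D3(BJ)/def2-TZVP.

How often such an estimate holds was counted on some computed cases of the class; for further cases it may hold less often.

On the same geometries the more reliable ωB97M-V/def2-TZVP gives reaction energies of -44.2 kcal/mol for the 2-pyridyl member and -40.6 kcal/mol for the hydrogen member.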